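How high is the barrier of this step, and which of its many numbers should I call the barrier?

Let us begin with the drawing: `CC(=O)/[CH:5]=[N+:7](/C)[O-:8].C/[CH:9]=[CH:4]/OC(F)(F)F>>CC(=O)[C@@H:5]1[N:7](C)[O:8][C@@H:4](OC(F)(F)F)[C@@H:9]1C`. On the left, C5 carries the acetyl group and a hydrogen, and it is double-bonded to N7. N7 carries a methyl group and O8. In the alkene, C9 carries a methyl group and C4 carries the trifluoromethoxy group. On the right, C5-C9 and O8-C4 are new bonds, and a ring of five atoms closes through C5, N7, O8, C4 and C9. C5-N7 and C9-C4 each drop to a single bond.

The step drawn here, read from left to right, is a 1,3-dipolar cycloaddition of a nitrone to an alkene.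

The forecaster reasoned that the acetyl group would lower the empty orbital of the dipole. It thought that the oxygen on C4 would raise the filled orbital of the alkene. It reasoned that the trifluoromethyl group would blunt that donor strength. The forecaster judged that the s-trans arrangement would give up some conjugation (a mistake, since s-trans, like s-cis, keeps the acetyl C=O conjugated with the C5-N7 double bond) and so raise the barrier somewhat. The forecaster reasoned that trading two pi bonds for two sigma bonds would release energy. The forecaster expected the lost conjugation of the acetyl group to temper that release.

Barriers need a convention: unless something else is named, barriers are counted from the separated molecules and given in electronic energy, in the gas phase, at ωB97M-V/def2-TZVP//B3LYP-D3(BJ)/def2-SVP. On that footing, the calculation arrives at a barrier that comes to 15.2 kcal/mol in electronic energy above the separated molecules at ωB97M-V/def2-TZVP//B3LYP-D3(BJ)/def2-SVP in the gas phase. The blind forecast of 16.5 kcal/mol for the barrier in electronic energy above the separated molecules at ωB97M-V/def2-TZVP//B3LYP-D3(BJ)/def2-SVP in the gas phase turned out 1.3 kcal/mol too high, which counts as a hit.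

Now let us go from one kind of energy to the next. The first stop brings a barrier that comes to 16.6 kcal/mol in electronic energy with zero-point energy above the separated molecules at ωB97M-V/def2-TZVP//B3LYP-D3(BJ)/def2-SVP in the gas phase. Next comes a barrier that comes to 15.8 kcal/mol in enthalpy above the separated molecules at ωB97M-V/def2-TZVP//B3LYP-D3(BJ)/def2-SVP in the gas phase. The free energy then shows a barrier that comes to 30.8 kcal/mol in free energy (harmonic, 1 atm) above the separated molecules at ωB97M-V/def2-TZVP//B3LYP-D3(BJ)/def2-SVP in the gas phase.

The treatment of low modes after Grimme places each vibration's entropy between that of a harmonic oscillator and that of a free rotor, the softer the vibration the closer to the rotor, while zero-point energy and enthalpy stay harmonic. That treatment yields a barrier that comes to 31.2 kcal/mol in free energy (low modes after Grimme, 1 atm) above the separated molecules at ωB97M-V/def2-TZVP//B3LYP-D3(BJ)/def2-SVP in the gas phase. Moving to the other standard state gives a barrier that comes to 28.9 kcal/mol in free energy (harmonic, 1 M) above the separated molecules at ωB97M-V/def2-TZVP//B3LYP-D3(BJ)/def2-SVP in the gas phase. With both changes in place, the step stands at a barrier that comes to 29.3 kcal/mol in free energy (low modes after Grimme, 1 M) above the separated molecules at ωB97M-V/def2-TZVP//B3LYP-D3(BJ)/def2-SVP in the gas phase.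

What about the method itself? Level after level on the same structures (the saddle point and the minima on both sides, from B3LYP-D3(BJ)/def2-SVP), the barrier in electronic energy above the separated molecules in the gas phase reads 9.4 kcal/mol at B3LYP-D3(BJ)/def2-SVP, 20.1 kcal/mol at B3LYP/6-31G(d), 9.4 kcal/mol at B3LYP-D3(BJ)/6-31G(d), 11.8 kcal/mol at ωB97X-D/def2-SVP and 15.2 kcal/mol at ωB97M-V/def2-TZVP. Take the shifts one at a time. Going from B3LYP-D3(BJ)/def2-SVP to B3LYP/6-31G(d)//B3LYP-D3(BJ)/def2-SVP, in electronic energy in the gas phase, raises the barrier, counted from the separated molecules, by 10.7 kcal/mol. Next, going from B3LYP-D3(BJ)/def2-SVP to B3LYP-D3(BJ)/6-31G(d)//B3LYP-D3(BJ)/def2-SVP, in electronic energy in the gas phase, moves the barrier, counted from the separated molecules, by 0.0 kcal/mol: the two values count as about the same. Then, going from B3LYP-D3(BJ)/def2-SVP to ωB97X-D/def2-SVP//B3LYP-D3(BJ)/def2-SVP, in electronic energy in the gas phase, raises the barrier, counted from the separated molecules, by 2.4 kcal/mol.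

The medium comes last. The barrier, counted from the separated molecules, rises by 1.8 kcal/mol on the way from the gas phase into a conductor-like polarizable continuum model of toluene, at B3LYP-D3(BJ)/def2-SVP, in electronic energy, and the barrier, counted from the separated molecules, rises by 2.5 kcal/mol on the way from the gas phase into the SMD (solvation model based on density) continuum model of toluene, at B3LYP-D3(BJ)/def2-SVP, in electronic energy. The other solvent gives a second pair. The barrier, counted from the separated molecules, rises by 3.2 kcal/mol on the way from the gas phase into a conductor-like polarizable continuum model of acetonitrile, at B3LYP-D3(BJ)/def2-SVP, in electronic energy, and the barrier, counted from the separated molecules, rises by 3.1 kcal/mol on the way from the gas phase into the SMD (solvation model based on density) continuum model of acetonitrile, at B3LYP-D3(BJ)/def2-SVP, in electronic energy.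

Where does the step lead? The calculation gives a -37.9 kcal/mol reaction energy in electronic energy between the separate, relaxed molecules of the two sides at ωB97M-V/def2-TZVP//B3LYP-D3(BJ)/def2-SVP in the gas phase. The blind forecast of -22.0 kcal/mol for the reaction energy in electronic energy between the separate, relaxed molecules of the two sides at ωB97M-V/def2-TZVP//B3LYP-D3(BJ)/def2-SVP in the gas phase turned out 15.9 kcal/mol too high. The path itself yields a -31.0 kcal/mol reaction energy in electronic energy between the minima at the two ends of the path at ωB97M-V/def2-TZVP//B3LYP-D3(BJ)/def2-SVP in the gas phase. The same ends also carry a -22.2 kcal/mol reaction energy in electronic energy between the minima at the two ends of the path at B3LYP-D3(BJ)/def2-SVP in the gas phase. This step's numbers are for its exo transition state. Endo and exo go by the alkene's methyl group here, and not by its ether group.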